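Study notes on one step, drawn as `CC[C@@H:1](CC(=O)OC)[C:2](=O)[N:8]=[N+:5]=[N-:4]>>CC[C@@H:1](CC(=O)OC)[N:8]=[C:2]=O.[N:5]#[N:4]`.

The forecaster thought that dinitrogen would leave N8 while C1 moved from C2 onto N8 in one coupled event. As drawn, from left to right, this step is a Curtius rearrangement.

Reading the drawing first. On the left, C2 carries the carbonyl oxygen and is bonded to C1 and to the azide chain N8, N5, N4. On the right, C1 is bonded to N8, C2 sits between N8 and the oxygen, and N5 and N4 have left as dinitrogen. C1-N8 forms, while C1-C2 and N8-N5 break. C1 itself is a secondary carbon: it bears a hydrogen, an ethyl group, C2 and a methylene that leads to the ester group.

The forecaster reasoned that the migrating C1 would relieve the electron deficiency growing at N8. It argued that no free intermediate would collect along the way. The forecaster thought that a secondary carbon should migrate more readily than a methyl group because it would stabilise the partial positive character on the migrating group. The ester group was expected to be too remote to take part. The forecaster concluded that the barrier should lie a little below that of a simple unbranched analogue.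

For the geometry, N8-N5 was expected to be strongly stretched but still unsevered. The forecaster expected C1-N8 to stay long, with C1 roughly bridging C2 and N8. It concluded that the transition state should be central, with the leaving bond partly gone and the forming bond still long.

Now for the computed numbers. Energies are given in electronic energy at ωB97M-V/def2-TZVP//B3LYP-D3(BJ)/def2-SVP in the gas phase, unless something else is named, and a barrier is counted from the minimum at the reactant end of the path. The path has a single stage.

Height of the step: the calculation gives a barrier in electronic energy above the minimum at the reactant end of the path at ωB97M-V/def2-TZVP//B3LYP-D3(BJ)/def2-SVP in the gas phase that comes to 26.0 kcal/mol. The blind forecast of 26.0 kcal/mol for the barrier in electronic energy above the minimum at the reactant end of the path at ωB97M-V/def2-TZVP//B3LYP-D3(BJ)/def2-SVP in the gas phase is exactly the calculated value and counts as a hit. The whole step comes out at a reaction energy of -54.7 kcal/mol in electronic energy between the minima at the two ends of the path at ωB97M-V/def2-TZVP//B3LYP-D3(BJ)/def2-SVP in the gas phase.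

On to the bond that is being cut. The optimised structures have N8-N5 at 1.24 Å at the reactant end of the path and N8-N5 at 1.79 Å at the transition state. The forecast of 1.75 Å for N8-N5 is 0.04 Å shorter than the calculated value and counts as a hit.

For the new bond, the path gives C1-N8 at 1.44 Å at the product end of the path and C1-N8 at 2.19 Å at the transition state. The forecast of 2.05 Å for C1-N8 is 0.14 Å shorter than the calculated value and counts as a hit.

The third bond in play has C1-C2 at 1.52 Å at the reactant end of the path and C1-C2 at 1.60 Å at the transition state.

How far has each bond come? By bond order is meant the Wiberg bond order in the IAO basis, by charge the IAO charge, at B3LYP-D3(BJ)/def2-SVP. The bond order of C1-C2 at the transition state, 0.77, is larger than that of N8-N5, 0.48. Beside these stands a C1-N8 bond order of 0.15 at the transition state. The two bonds that only change order show a C2-N8 bond order of 1.45 and an N5-N4 bond order of 2.87. On the departing nitrogen, the calculation places N5 with a charge of 0.36 e at the reactant end of the path and N5 with a charge of 0.14 e at the transition state.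

Now the progress of each bond. N8-N5 has covered 67% of the way to its product bond order; C1-C2 has covered 21% of the way to its product bond order; C1-N8 has covered 15% of the way to its product bond order. The three forming and breaking bonds have made 34% of their change in bond order on average. The same geometry has a synchronicity of 0.52 at the transition state. Along the path C1-N8 lags behind N8-N5, and along the path N8-N5 changes before C1-C2.

On where the saddle point stands along the path, the blind forecast that the transition state would be central does not hold: the saddle point is early.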